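How far does the barrier of this step differ from level to level when one set of optimised structures is kept? As drawn in `COC(=O)[N:9]=[N+:1]=[N-:3].CN(C)C(=O)[CH:2]=[CH2:8]>>COC(=O)[N:9]1[N:1]=[N:3][CH2:8][C@H:2]1C(=O)N(C)C`, N9 carries the methoxycarbonyl group and N3 is the bare end of the azide chain, with N1 between them; on the alkene, C2 carries the dimethylamide group and C8 is a methylene end. Two bonds form, N9-C2 and N3-C8, and a ring of five atoms closes through N9, N1, N3, C8 and C2. N9-N1 drops to a single bond, and C2-C8 drops to a single bond. The step drawn here, read from left to right, is a 1,3-dipolar cycloaddition of an azide to an alkene.

The saddle point and the minima on both sides were optimised at B3LYP-D3(BJ)/def2-SVP, and at the saddle point the reacting atoms form a ring of five atoms. Every other level in this answer is a single point on those geometries. Two questions stay open: how high is the barrier at the level of the geometry, and what does each other level give for the same saddle point? Energies are given in electronic energy at B3LYP-D3(BJ)/def2-SVP in the gas phase and a barrier is counted from the separated molecules, unless something else is named.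

For the step as drawn, the calculation finds a barrier that comes to 9.0 kcal/mol above the separated molecules, in electronic energy at B3LYP-D3(BJ)/def2-SVP in the gas phase. Between the two ends of the step stands a reaction energy that comes to -30.6 kcal/mol between the separate, relaxed molecules of the two sides, in electronic energy at B3LYP-D3(BJ)/def2-SVP in the gas phase.

One functional now comes with two basis sets, beginning with the basis set of the geometry's own level. What does PBE0-D3(BJ)/def2-SVP give? The saddle point has a barrier that comes to 9.3 kcal/mol above the separated molecules, in electronic energy at PBE0-D3(BJ)/def2-SVP//B3LYP-D3(BJ)/def2-SVP in the gas phase. The two ends of the step are separated by a reaction energy that comes to -38.0 kcal/mol between the separate, relaxed molecules of the two sides, in electronic energy at PBE0-D3(BJ)/def2-SVP//B3LYP-D3(BJ)/def2-SVP in the gas phase. Set against B3LYP-D3(BJ)/def2-SVP, PBE0-D3(BJ)/def2-SVP//B3LYP-D3(BJ)/def2-SVP moves the barrier, counted from the separated molecules, by 0.3 kcal/mol: the two values count as about the same; both barriers are in electronic energy in the gas phase.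

With the same functional and its second basis set, what is the barrier at PBE0-D3(BJ)/def2-TZVP? The saddle point has a barrier that comes to 13.3 kcal/mol above the separated molecules, in electronic energy at PBE0-D3(BJ)/def2-TZVP//B3LYP-D3(BJ)/def2-SVP in the gas phase. For the two ends of the step there is a reaction energy that comes to -32.4 kcal/mol between the separate, relaxed molecules of the two sides, in electronic energy at PBE0-D3(BJ)/def2-TZVP//B3LYP-D3(BJ)/def2-SVP in the gas phase. Set against B3LYP-D3(BJ)/def2-SVP, PBE0-D3(BJ)/def2-TZVP//B3LYP-D3(BJ)/def2-SVP raises the barrier, counted from the separated molecules, by 4.3 kcal/mol; both barriers are in electronic energy in the gas phase.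

Two further levels remain, each with a functional of its own. The next, M06-2X/6-31G(d), also has a basis set of its own. Here the same saddle point has a barrier that comes to 13.2 kcal/mol above the separated molecules, in electronic energy at M06-2X/6-31G(d)//B3LYP-D3(BJ)/def2-SVP in the gas phase. The two ends of the step stand apart by a reaction energy that comes to -36.9 kcal/mol between the separate, relaxed molecules of the two sides, in electronic energy at M06-2X/6-31G(d)//B3LYP-D3(BJ)/def2-SVP in the gas phase. Set against B3LYP-D3(BJ)/def2-SVP, M06-2X/6-31G(d)//B3LYP-D3(BJ)/def2-SVP raises the barrier, counted from the separated molecules, by 4.2 kcal/mol; both barriers are in electronic energy in the gas phase.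

The remaining level, ωB97X-D/def2-SVP, returns to the basis set of the geometry's own level. The saddle point here has a barrier that comes to 14.2 kcal/mol above the separated molecules, in electronic energy at ωB97X-D/def2-SVP//B3LYP-D3(BJ)/def2-SVP in the gas phase. The two ends of the step are separated by a reaction energy that comes to -36.7 kcal/mol between the separate, relaxed molecules of the two sides, in electronic energy at ωB97X-D/def2-SVP//B3LYP-D3(BJ)/def2-SVP in the gas phase. Set against B3LYP-D3(BJ)/def2-SVP, ωB97X-D/def2-SVP//B3LYP-D3(BJ)/def2-SVP raises the barrier, counted from the separated molecules, by 5.2 kcal/mol; both barriers are in electronic energy in the gas phase.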